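What does swapping the acetyl group on this diene for a methylthio group do to the barrier of its addition to an aldehyde?

Let us start with what the drawings show. The acetyl member runs as `CC(=O)/[CH:5]=[CH:2]/[CH:9]=[CH2:6].COCC[CH:7]=[O:1]>>COCC[C@@H:7]1[C@@H:5](C(C)=O)[CH:2]=[CH:9][CH2:6][O:1]1`, and the methylthio member runs as `CS/[CH:5]=[CH:2]/[CH:9]=[CH2:6].COCC[CH:7]=[O:1]>>COCC[C@@H:7]1[C@@H:5](SC)[CH:2]=[CH:9][CH2:6][O:1]1`. In each drawing the varied group sits directly on C5, an end carbon of the diene, and C5 takes a new bond to the aldehyde carbon C7. At the other end of the diene, C6 takes a new bond to the aldehyde oxygen O1. C5-C7 and C6-O1 are the two bonds that form, and a six-membered ring closes. C2-C9 rises to a double bond. Each of C5-C2, C9-C6 and C7-O1 drops to a single bond. The change in the structure therefore stands on an atom that is itself reacting.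

What could one foresee from this? The forecaster reasoned that an aldehyde carbonyl would react best with a diene whose occupied orbital lay high. The forecaster thought the methylthio group would push that orbital up through its lone pairs. It reasoned that the acetyl group would pull that orbital down. The forecaster expected the methylthio member to have the lower barrier by a gap of definite size.

Unless something else is named, barriers are counted from the separated molecules and given in electronic energy, in the gas phase, at ωB97M-V/def2-TZVP//B3LYP-D3(BJ)/def2-SVP. Each member's transition state is the exo one; the endo paths are not compared here. The blind forecast that the methylthio member would have the lower barrier does not hold: the barrier in electronic energy above the separated molecules at ωB97M-V/def2-TZVP//B3LYP-D3(BJ)/def2-SVP in the gas phase for the methylthio member, 29.5 kcal/mol, is higher than that for the acetyl member, 27.3 kcal/mol. On the size of the gap, the blind forecast of 3.0 kcal/mol for the gap by which the methylthio member would lie below the other, both barriers taken in electronic energy above the separated molecules at ωB97M-V/def2-TZVP//B3LYP-D3(BJ)/def2-SVP in the gas phase, came out 5.2 kcal/mol too large. From one member to the other, the barrier in electronic energy above the separated molecules at ωB97M-V/def2-TZVP//B3LYP-D3(BJ)/def2-SVP in the gas phase of the acetyl member lies 2.2 kcal/mol below that of the methylthio member.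

Now take each transition state in turn, bond by bond. Begin at the carbon that carries the group. In the optimised structures, C5-C7 at the transition state of the acetyl member, 2.22 Å, is longer than that bond at the transition state of the methylthio member, 2.14 Å. Then comes the oxygen end of the ring, where C6-O1 at the transition state of the methylthio member, 1.93 Å, is longer than that bond at the transition state of the acetyl member, 1.88 Å.

How far have these two bonds come? By bond order is meant the Wiberg bond order in the IAO basis, at B3LYP-D3(BJ)/def2-SVP. On that measure, the mean share of their change in bond order that the two forming bonds have made at the transition state of the methylthio member, 43%, and that at the transition state of the acetyl member, 42%, are about the same. Within the methylthio member, C6-O1 and C5-C7 are about equally far along at the transition state of the methylthio member. How evenly do the bonds change across the pair? The calculation finds that the synchronicity at the transition state of the acetyl member, 0.89, is smaller than that at the transition state of the methylthio member, 0.99. Along the path, the transition state is central in both members.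

At the end of the step, the reaction energy in electronic energy between the separate, relaxed molecules of the two sides at ωB97M-V/def2-TZVP//B3LYP-D3(BJ)/def2-SVP in the gas phase for the methylthio member, -25.2 kcal/mol, is lower than that for the acetyl member, -22.4 kcal/mol. The pair of barriers also has a second reading: the barrier in electronic energy above the separated molecules at B3LYP-D3(BJ)/def2-SVP in the gas phase for the acetyl member, 22.1 kcal/mol, is lower than that for the methylthio member, 23.9 kcal/mol.

Does the C5-C7 distance at the transition state go along with the barrier in this pair?

In this pair the lower barrier in electronic energy above the separated molecules at ωB97M-V/def2-TZVP//B3LYP-D3(BJ)/def2-SVP in the gas phase goes with the longer C5-C7 distance at the transition state.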